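Of the bonds to be made and broken in `C[c:6]1[n:1][n:5](-c2ccccc2)[c:9](=O)[o:3]1>>C[C:6]#[N+:1][N-:5]c1ccccc1.O=[C:9]=[O:3]`, there are two, C6-O3 and N5-C9, and both break. As drawn, from left to right, this step is a loss of carbon dioxide from a 1,3,4-oxadiazol-2(3H)-one to a nitrile imine. The reactant is a five-membered ring, closed through C6, N1, N5, C9 and O3. C6 carries a methyl group and a double bond to N1, N5 carries a phenyl group, and C9 carries a carbonyl oxygen outside the ring. The reactant has no formal charges. With C6-O3 and N5-C9 gone, the ring is open at two places, and two separate molecules stand on the product side. No pair of atoms is bonded there that was apart in the reactant. One product is carbon dioxide, made up of C9, O3 and the carbonyl oxygen; C9-O3 rises to a double bond, so C9 carries two double bonds to oxygen. The other product is an open chain of the methyl carbon, C6, N1, N5 and the phenyl group. In it C6-N1 is drawn as a triple bond, N1 bears a positive formal charge and N5 a negative one. C6 has two neighbours in this chain, the methyl carbon and N1, and N5 has two, N1 and a phenyl carbon. One set of geometries, optimised at B3LYP-D3(BJ)/def2-SVP, serves both levels; the energies are electronic, in the gas phase; reaction energies are differences between the separate, relaxed molecules of the two sides. This step's reaction energy is 44.8 kcal/mol at B3LYP-D3(BJ)/def2-SVP and 37.9 kcal/mol at B3LYP-D3(BJ)/def2-TZVP; the shift is -6.9 kcal/mol. Over 111 counted steps of this class, shifts run from -7.9 kcal/mol to -6.9 kcal/mol in eight cases of ten, with a median of -7.5 kcal/mol; this step is among those counted and lies at the upper end of that span. For a further step in this class, its reaction energy at B3LYP-D3(BJ)/def2-SVP less 7.5 kcal/mol stands for the one at B3LYP-D3(BJ)/def2-TZVP, allowing 0.6 kcal/mol (how far the span above reaches from its median); it is the shift's spread that the margin measures: how near either level comes to the true value is another matter. Worked on this step, 44.8 kcal/mol less 7.5 kcal/mol makes 37.3 kcal/mol, where B3LYP-D3(BJ)/def2-TZVP gives 37.9 kcal/mol; 0.6 kcal/mol apart, inside the margin.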